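I begin with what is drawn. The step reads `C[C:5]#[C:3]C.FC(F)O[BH:7]OC(F)F>>C/[C:5](=[CH:3]\C)[B:7](OC(F)F)OC(F)F`. C5 and C3 are the two carbons of the triple bond, and each carries one methyl group. B7 carries two difluoromethoxy groups, each bound through oxygen, and H7. In the product, B7 is bonded to C5 and the former H7 is bonded to C3. Each carbon keeps its methyl group, and the boron keeps both of its groups. I commit to the bond list: C5-B7 forms, C3-H7 forms, B7-H7 breaks. The triple bond is drawn as a double bond on the right.

The step drawn here, read from left to right, is a hydroboration of an alkyne by a free monomeric borane, boron and hydrogen adding to one side over four centres.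

Now my questions. How high is the saddle point? What happens to that number as I go from one kind of energy to the next? Where does the step end?

I settle the convention now: barriers are counted from the separated molecules; unless something else is named they are given in electronic energy, in the gas phase, at ωB97M-V/def2-TZVP//B3LYP-D3(BJ)/def2-SVP. The bare step has a barrier in electronic energy above the separated molecules at ωB97M-V/def2-TZVP//B3LYP-D3(BJ)/def2-SVP in the gas phase that comes to 15.5 kcal/mol.

I add zero-point energy and write down a barrier in electronic energy with zero-point energy above the separated molecules at ωB97M-V/def2-TZVP//B3LYP-D3(BJ)/def2-SVP in the gas phase that comes to 16.4 kcal/mol. Next is enthalpy, and here I note a barrier in enthalpy above the separated molecules at ωB97M-V/def2-TZVP//B3LYP-D3(BJ)/def2-SVP in the gas phase that comes to 15.5 kcal/mol.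

Free energy is my next stop. Going from electronic energy to free energy (harmonic, 1 atm) at B3LYP-D3(BJ)/def2-SVP in the gas phase raises the barrier, counted from the separated molecules, by 14.4 kcal/mol. With the better-level energies, I have a barrier in free energy (harmonic, 1 atm) above the separated molecules at ωB97M-V/def2-TZVP//B3LYP-D3(BJ)/def2-SVP in the gas phase that comes to 29.9 kcal/mol.

I turn to the low modes and keep the standard state. This gives a barrier in free energy (low modes after Grimme, 1 atm) above the separated molecules at ωB97M-V/def2-TZVP//B3LYP-D3(BJ)/def2-SVP in the gas phase that comes to 29.5 kcal/mol.

The standard state remains to be changed. A standard state is the reference pressure or concentration to which a free energy refers, and for dissolved species that reference is a fixed concentration in moles per litre. With that change, the harmonic treatment gives a barrier in free energy (harmonic, 1 M) above the separated molecules at ωB97M-V/def2-TZVP//B3LYP-D3(BJ)/def2-SVP in the gas phase that comes to 28.0 kcal/mol. I go back to the low modes and arrive at a barrier in free energy (low modes after Grimme, 1 M) above the separated molecules at ωB97M-V/def2-TZVP//B3LYP-D3(BJ)/def2-SVP in the gas phase that comes to 27.6 kcal/mol.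

Where does the step lead? The path has a reaction energy in electronic energy between the minima at the two ends of the path at B3LYP-D3(BJ)/def2-SVP in the gas phase that comes to -37.0 kcal/mol. It also has a reaction energy in electronic energy between the minima at the two ends of the path at ωB97M-V/def2-TZVP//B3LYP-D3(BJ)/def2-SVP in the gas phase that comes to -34.9 kcal/mol.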